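`O=[C:7]=[CH:5]c1cccs1.COC(=O)OC[CH:8]=[O:6]`

Two bonds have to be made in this reaction, C5-C8 and C7-O6, and two others change their order, C5-C7 and C8-O6: `O=[C:7]=[CH:5]c1cccs1.COC(=O)OC[CH:8]=[O:6]>>COC(=O)OC[C@@H:8]1[C@H:5](c2cccs2)[C:7](=O)[O:6]1`. As drawn, from left to right, this step is a [2+2] cycloaddition of a ketene with a carbonyl compound to a beta-lactone.

Look at the left-hand molecule, `O=[C:7]=[CH:5]c1cccs1`, and you have the ketene. What sits on its reacting atoms? C7 is the central carbon of the cumulated chain: it carries a double bond to the terminal oxygen and a double bond to C5. C5 bears one hydrogen and a thiophene ring, joined through the ring carbon next to sulfur. Now take the other molecule, `COC(=O)OC[CH:8]=[O:6]`, the carbonyl compound, which is an aldehyde. C8 is its carbonyl carbon and O6 its carbonyl oxygen. What does C8 bear? One hydrogen and a methylene group, and that methylene carries the oxygen of a methyl carbonate.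

Where do you connect the two molecules? C5 of the ketene bonds to C8 of the aldehyde, and C7 bonds to O6. C5-C7 drops to a single bond, and C8-O6 drops to a single bond. What do you get? The product, `COC(=O)OC[C@H:8]1[O:6][C:7](=O)[C@H:5]1c1cccs1`, has a new four-membered ring of C5, C7, O6 and C8. C7 is now the lactone carbonyl carbon and keeps its terminal oxygen. C5 and C8 each hold one hydrogen and their original substituents, and both are drawn as stereocentres.

Barriers from the separated molecules, in electronic energy, in the gas phase, on geometries optimised at B3LYP-D3(BJ)/def2-SVP. This step's barrier is 13.6 kcal/mol at B3LYP-D3(BJ)/def2-SVP and 17.9 kcal/mol at B3LYP-D3(BJ)/def2-TZVP: it moves by +4.3 kcal/mol. Over 357 steps of the class, computed alike, that change has a median of +3.0 kcal/mol; its middle eight tenths run from +2.2 kcal/mol to +4.1 kcal/mol: this step lies over the upper end of that span. A next step of this class computed alike: its barrier at B3LYP-D3(BJ)/def2-SVP plus the class's median, give or take 1.1 kcal/mol, is what to expect at B3LYP-D3(BJ)/def2-TZVP: it held in eight of ten or more of these steps. For this step the sum did not come within the allowance: 16.6 kcal/mol, 1.3 kcal/mol from its barrier at B3LYP-D3(BJ)/def2-TZVP.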